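`[Cu:5]<-1([B:4]2OC(C)(C(C)(O2)C)C)(<-[C:1]2N(C=CN2c2c(C)cc(C)cc2C)c2c(C)cc(cc2C)C)<-[CH2:3]=[CH:2]1CNc1cc(ccn1)-c1nc(n[nH]1)N`

A: The organic partner is a terminal alkene, held side-on on Cu5 through C2 and C3. C2 carries an aminomethyl arm that ends in a pyridine ring with an aminotriazole group. Here is the step: `[Cu:5]<-1([B:4]2OC(C)(C(C)(O2)C)C)(<-[C:1]2N(C=CN2c2c(C)cc(C)cc2C)c2c(C)cc(cc2C)C)<-[CH2:3]=[CH:2]1CNc1cc(ccn1)-c1nc(n[nH]1)N>>[Cu:5](<-[C:1]1N(c2c(C)cc(cc2C)C)C=CN1c1c(C)cc(cc1C)C)[C@H:2]([CH2:3][B:4]1OC(C)(C)C(O1)(C)C)CNc1cc(ccn1)-c1[nH]nc(n1)N`

B: The pyridine and the triazole stay apart from the copper in this drawing?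

A: Yes, the whole arm hangs off C2. On the metal itself, B4 sits inside a pinacol boronate ring. The ligands on Cu5 at the start include a dimesityl imidazolylidene carbene.

B: What kind of step is this?

A: The drawing shows an insertion of an alkene into a copper-boron bond that leaves copper on the inner carbon.

B: Which atoms move?

A: In the drawing C3-B4 forms, and Cu5-B4 and Cu5-C3 break. In the end form, C3 is a methylene carrying the pinacol boronate, and C2 holds copper, hydrogen, that methylene and the aminomethyl arm, with its configuration drawn.

B: Does the alkene have another way to add?

A: The drawing set the direction of addition, the calculation did not find it, and the direction that puts Cu5 on C3 is not part of this account.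

B: And which spin state applies?

A: The complex was treated as a singlet at all three points.

B: Then take me through the shape at each point.

A: Behind the energies and structures stands OrbMol v2, a neural network potential; OrbMol v2 approximates ωB97M-V/def2-TZVPD, and a small network trained at that level on similar steps corrected both geometries and energies.

B: What happens to the bonds that break?

A: Cu5-B4 goes from 2.05 Å before the step to 2.09 Å in the transition structure. Cu5-C3 moves from 2.04 Å before the step to 2.00 Å at the transition state and to 3.03 Å after the step.

B: And the carbon pair of the alkene?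

A: C2-C3 moves from 1.38 Å through 1.49 Å at the saddle point to 1.55 Å.

B: How do the bonds that stay on the copper behave?

A: Cu5-C2 moves from 2.10 Å before the step to 2.00 Å in the transition state and to 1.95 Å after the step. Cu5-C1 is 1.97 Å before the step, 1.89 Å in the transition structure and 1.93 Å after the step.

B: How long is C3-B4 along the way?

A: No length is given for C3-B4 at the saddle point, where the method is less sure. After the step C3-B4 is 1.56 Å.

B: How high is the climb?

A: Barriers count from the starting form, as gas-phase electronic energy.

B: The step has a barrier of 13.3 kcal/mol.

A: One initial conformer lies behind the barrier.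

B: And where does it end up?

A: The second minimum sits 23.1 kcal/mol below the first. From there the molecule faces a barrier that comes to 36.4 kcal/mol for the way back.

B: What about the amine, the pyridine and the triazole?

A: No other reactive group of the molecule was examined.

B: And the rest of the cycle?

A: Just this step of the cycle was computed.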